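`C(C(C)(C)C)C(NC[C@H]1O[C@@H]2[C@@H](N(C(=O)c3c(ccc([c:1]3)N(C[CH:7]=[CH2:5])C(=O)c3ccc(C(F)(F)F)cc3)OC2)C)CC1)=O`

What does it cost to join C1 to C5? Here is the step as drawn: `C(C(C)(C)C)C(NC[C@H]1O[C@@H]2[C@@H](N(C(=O)c3c(ccc([c:1]3)N(C[CH:7]=[CH2:5])C(=O)c3ccc(C(F)(F)F)cc3)OC2)C)CC1)=O>>FC(F)(c1ccc(cc1)C(N1C[CH:7][CH2:5][c:1]2c1ccc1OC[C@@H]3O[C@H](CNC(CC(C)(C)C)=O)CC[C@@H]3N(C)C(c12)=O)=O)F`. The step is a closure of a six-membered ring by an aryl radical on an allyl group.

Read the reactant with me. C1 is the radical carbon of the benzene ring, and it carries no hydrogen. What sits next to it? One neighbour of C1 bears the nitrogen, and the other bears a ring carbonyl group. That nitrogen holds two groups: a benzoyl group with a trifluoromethyl group on its ring, and the allyl group, whose chain runs from the methylene on nitrogen to C7 and on to the terminal C5.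

What has to change? C1-C5 forms, C5-C7 becomes single, and nothing breaks as drawn. In the product the radical carbon is C7, and C5 is a methylene between C1 and C7.

You now have two questions for the transition state. How far apart are C1 and C5 there? And how much has the double bond stretched? For the new bond, the computation shows C5-C1 at 2.41 Å in the transition state, against C5-C1 measuring 1.51 Å at the product end of the path. For the double bond, the optimised structures give C5-C7 of length 1.32 Å at the path's start, C5-C7 measuring 1.34 Å in the transition state and C5-C7 measuring 1.49 Å at the path's end.

How high is the climb? One note before the energies: numbers mean gas-phase electronic energy, counted from the reactant-side minimum. Both energies and geometries were taken from OrbMol v2, a neural network potential. This step has a 3.1 kcal/mol barrier. And where does it land? The calculation gives a reaction energy that comes to -39.9 kcal/mol from the first minimum to the last. A single initial conformer lies behind the barrier. The potential approximates ωB97M-V/def2-TZVPD.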